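On the board we have `CCOC(=O)[C:9]1=[CH:7][CH:6]=[CH:5][C@@:1]1(C)[C:3](=O)OC>>CCOC(=O)[C@:9]1([C:3](=O)OC)[CH:7]=[CH:6][CH:5]=[C:1]1C`, and the bonds to watch are C3-C9, which forms, and C3-C1, which breaks. C3 is the carbonyl carbon of the methyl ester group. It leaves C1, the ring carbon that carries the methyl group, and arrives at C9, the ring carbon that carries the ethyl ester group. The ring has five carbons in both structures. Around it the drawing rewrites the double bonds: C9-C7 and C6-C5 drop to single bonds, and C1-C5 and C7-C6 rise to double bonds.

The step drawn here, read from left to right, is a [1,5]-sigmatropic shift of an acyl group around a cyclopentadiene ring.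

Between these two structures lies one saddle point. How high does it stand above the reactant? And when we say "the barrier", which number do we mean, given that one saddle point can be quoted in several kinds of energy and at several levels? A word on the convention: energies are given in electronic energy at ωB97M-V/def2-TZVP//B3LYP-D3(BJ)/def2-SVP in the gas phase, unless something else is named, and a barrier is counted from the reactant at its lowest located minimum. Starting from the bare electronic energy, the calculation gives a barrier in electronic energy above the reactant at its lowest located minimum at ωB97M-V/def2-TZVP//B3LYP-D3(BJ)/def2-SVP in the gas phase that comes to 35.7 kcal/mol.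

Now we walk through the kinds of energy, one at a time, keeping the saddle point and the reactant as they are. The first term on our list takes us to a barrier in electronic energy with zero-point energy above the reactant at its lowest located minimum at ωB97M-V/def2-TZVP//B3LYP-D3(BJ)/def2-SVP in the gas phase that comes to 34.1 kcal/mol. Next along the list stands a barrier in enthalpy above the reactant at its lowest located minimum at ωB97M-V/def2-TZVP//B3LYP-D3(BJ)/def2-SVP in the gas phase that comes to 34.0 kcal/mol. Going on to the free energy, we write down a barrier in free energy (harmonic, 1 atm) above the reactant at its lowest located minimum at ωB97M-V/def2-TZVP//B3LYP-D3(BJ)/def2-SVP in the gas phase that comes to 34.5 kcal/mol. For the low modes we switch the treatment and arrive at a barrier in free energy (low modes after Grimme, 1 atm) above the reactant at its lowest located minimum at ωB97M-V/def2-TZVP//B3LYP-D3(BJ)/def2-SVP in the gas phase that comes to 34.2 kcal/mol.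

One term is left on our list. The standard state of a free energy for a dissolved substance is the reference concentration at which each species is taken to stand. Changing to that reference, we have a barrier in free energy (harmonic, 1 M) above the reactant at its lowest located minimum at ωB97M-V/def2-TZVP//B3LYP-D3(BJ)/def2-SVP in the gas phase that comes to 34.5 kcal/mol. The low-mode treatment at that reference gives us a barrier in free energy (low modes after Grimme, 1 M) above the reactant at its lowest located minimum at ωB97M-V/def2-TZVP//B3LYP-D3(BJ)/def2-SVP in the gas phase that comes to 34.2 kcal/mol.

Now we hold the geometries still and ask what other methods make of them. Keeping the structures of the saddle point and of the minima on both sides as B3LYP-D3(BJ)/def2-SVP gave them, the barrier in electronic energy above the reactant at its lowest located minimum in the gas phase is 33.6 kcal/mol at B3LYP-D3(BJ)/def2-SVP, 33.9 kcal/mol at B3LYP/6-31G(d), 34.3 kcal/mol at B3LYP-D3(BJ)/def2-TZVP and 35.7 kcal/mol at ωB97M-V/def2-TZVP. Two of these can be set beside the method that produced the geometries. For the first comparison, set against B3LYP-D3(BJ)/def2-SVP, B3LYP/6-31G(d)//B3LYP-D3(BJ)/def2-SVP moves the barrier, counted from the reactant at its lowest located minimum, by 0.3 kcal/mol, which counts as about the same, both in electronic energy in the gas phase. For the second, set against B3LYP-D3(BJ)/def2-SVP, B3LYP-D3(BJ)/def2-TZVP//B3LYP-D3(BJ)/def2-SVP moves the barrier, counted from the reactant at its lowest located minimum, by 0.7 kcal/mol, which counts as about the same, both in electronic energy in the gas phase.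

Where does the step lead? We also have a reaction energy in electronic energy between the minima at the two ends of the path at B3LYP-D3(BJ)/def2-SVP in the gas phase that comes to 3.8 kcal/mol. The step ends with a reaction energy in electronic energy between the minima at the two ends of the path at ωB97M-V/def2-TZVP//B3LYP-D3(BJ)/def2-SVP in the gas phase that comes to 3.5 kcal/mol.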